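Start with what is drawn at the reacting atoms: `Fc1cc(F)cc([C:10]([CH:8]=[C:3]=[O:6])=[O:9])c1.C1C[C:5](=[O:2])C1>>Fc1cc(F)cc([C:10]2=[CH:8][C:3](=[O:6])[O:2][C:5]3(CCC3)[O:9]2)c1`. The step drawn here, read from left to right, is a [4+2] cycloaddition of an alpha-oxoketene with a carbonyl compound to a 1,3-dioxin-4-one.

The ketene partner, `[O:6]=[C:3]=[CH:8][C:10](=[O:9])c1cc(F)cc(F)c1`, carries its reacting atoms in a chain of four: O9, C10, C8 and C3. O9 is a ketone oxygen on C10. C10 also bears a phenyl ring with two fluorine atoms, both meta to C10. C8 bears one hydrogen and stands between the ketone carbon C10 and the ketene carbon C3. C3 has a double bond to C8 and a double bond to O6, and it bears no other group. The other partner, `[O:2]=[C:5]1CCC1`, is cyclobutanone. Its carbonyl carbon C5 has a double bond to O2 and sits in a four-membered ring, with a methylene group on each side and a third methylene group across the ring. C5 bears no hydrogen.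

Two bonds form: O9-C5 joins the ketone oxygen to the carbonyl carbon of cyclobutanone, and C3-O2 joins the ketene carbon to the oxygen of cyclobutanone. No bond breaks. C10-C8 rises to a double bond. O9-C10 drops to a single bond, C8-C3 drops to a single bond, and C5-O2 drops to a single bond.

New in the product `[O:6]=[C:3]1[CH:8]=[C:10](c2cc(F)cc(F)c2)[O:9][C:5]2(CCC2)[O:2]1` is a six-membered ring of C10, C8, C3, O2, C5 and O9. C5 now bears both ring oxygens and is a spiro centre shared with the four-membered ring, C3 bears O2 and O6, and C10 bears O9 and the fluorinated phenyl ring.

On geometries from B3LYP-D3(BJ)/def2-SVP throughout: electronic energies in the gas phase, with barriers from the complex of the two partners. The two molecules first bind to a complex that lies 9.3 kcal/mol below them at B3LYP-D3(BJ)/def2-SVP; the saddle point lies above that complex and 3.2 kcal/mol below the separated molecules: hence the barriers here count from the complex. The depth of the complex is no sharp number here: in a double-zeta basis close partners borrow each other's basis functions, and that lowers both the complex and the transition state by a few kcal/mol against the separated molecules. Between B3LYP-D3(BJ)/def2-SVP and ωB97M-V/def2-TZVP this step's barrier moves by +3.2 kcal/mol: from 6.1 kcal/mol to 9.3 kcal/mol. Eight of ten of the 248 steps of its class computed alike show a move between +2.1 kcal/mol and +3.8 kcal/mol, with a median of +3.2 kcal/mol: this step lies inside that span. A next step of this class computed alike: its barrier at B3LYP-D3(BJ)/def2-SVP plus the class's median, give or take 1.1 kcal/mol, is what to expect at ωB97M-V/def2-TZVP: it held in eight of ten or more of these steps. On this step itself 6.1 kcal/mol with the median added gives 9.3 kcal/mol, 0.0 kcal/mol from the 9.3 kcal/mol at ωB97M-V/def2-TZVP: within that allowance; with nothing added the two barriers lie 3.2 kcal/mol apart; this step is one of the 248 steps counted.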